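Student: When the carbon-carbon bond between the two imine carbons breaks, which of those two carbons has the charge that changes toward negative by the largest amount on the way to the transition state?

Tutor: Here is the reaction as drawn: `[H]/N=[CH:2]\[CH:3]=N\[H].[NH2:4][C:5]#[N:7]>>N=[CH2:2].[H]/N=[CH:3]/[N:7]=[C:5]=[NH:4]`. One molecule is a chain of two imine groups joined carbon to carbon, the other an amino group on a cyano group. H4-C2 and N7-C3 form, N4-H4 and C3-C2 break, and the reacting atoms make a ring of six at the transition state.

To name the two molecules, partner A is `[N:7]#[C:5][NH2:4]`, which bears N4, C5, N7 and H4, and partner B is `[H]/N=[CH:2]\[CH:3]=N\[H]`, which bears C2 and C3. For the two molecules in the calculation, each end of the path is one complex in which the molecules lie side by side.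

The IAO charges on the named atoms, at B3LYP-D3(BJ)/def2-SVP, in e, each at the reactant end of the path, at the transition state and at the product end: H4 0.29, 0.19, 0.11; N4 -0.49, -0.48, -0.42; C5 0.21, 0.25, 0.39; N7 -0.33, -0.35, -0.31; C3 0.02, 0.12, 0.15; C2 0.05, -0.10, -0.10.

C2 is the imine carbon that receives the hydrogen from the amino group and leaves as the carbon of the one-carbon imine; the largest shift toward negative charge among the named atoms on the way to the transition state is C2's: 0.15 e. For the two-imine chain that holds C2 and C3, partner B as a whole bears a net charge of +0.12 e at the transition state: it has given up that much negative charge to the other partner.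

Once more in the order reactant end of the path, transition state, product end, the bonds that change have these Wiberg orders (IAO basis, at B3LYP-D3(BJ)/def2-SVP): H4-C2 0.00, 0.60, 0.92; N7-C3 0.00, 0.27, 1.07; N4-H4 0.83, 0.27, 0.00; C3-C2 1.04, 0.42, 0.00; N4-C5 1.23, 1.51, 2.02; C5-N7 2.74, 2.37, 1.84.

N4-H4 is the bond of the amino nitrogen to its hydrogen, and N7-C3 joins the cyano nitrogen to the other imine carbon; among the bonds that form or break the one furthest along at the transition state is N4-H4, which breaks, at 68% of its change in bond order; the one least far along is N7-C3, which forms, at 25%. The synchronicity at the transition state is 0.82: it is counted only over the bonds that form or break (H4-C2, N7-C3, N4-H4 and C3-C2), not over those that only change their order, and 1 would mean that all of them have gone through the same share of their change in bond order. Added up over the changing bonds that end at one atom, the Wiberg orders at the reactant end of the path, at the transition state and at the product end come to: C2 (H4-C2 and C3-C2): 1.04, 1.02, 0.92, at the transition state neither lowest nor highest by as much as 0.10.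

For this ring of six atoms around H4 and C3 the calculation finds a 94.0 kcal/mol barrier in electronic energy above the separated molecules at ωB97M-V/def2-TZVP//B3LYP-D3(BJ)/def2-SVP in the gas phase.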